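`O=C[NH:1][C@H:7](CO)[CH3:4]`

The reacting carbon C7 of `[CH3:4][C@@H:7](CO)[NH:1]C=O` carries four groups as drawn: the methyl carbon C4, the hydrogen H7, a hydroxymethyl group and the nitrogen N1, and N1 in turn bears a formyl group and a hydrogen of its own. The step as drawn is `O=C[NH:1][C@H:7](CO)[CH3:4]>>O=C[NH+:1]=[C-:7]CO.[CH4:4]`. Sorted by what happens to the bonds, this step stands with steps that start from one molecule, from two public data sets, recomputed alike, in which likewise a carbon-hydrogen bond forms, a carbon-carbon bond breaks, a carbon-hydrogen bond breaks and a carbon-nitrogen single bond becomes a double bond. Membership goes by the changing bonds and by which of them share an atom, not by what else the molecule bears; the largest member has 10 non-hydrogen atoms. A single molecule is the starting point here, and it splits into two. The hydrogen H7 passes from C7 to the methyl carbon: C7-H7 breaks and C4-H7 forms. C4-C7 breaks in the same step, and C4 departs with its three other hydrogens as methane, `[CH4:4]`. At the saddle point H7, C4 and C7 form a ring of three atoms, and N1 lies outside it. The other fragment is `O=C[NH+:1]=[C-:7]CO`. What is new in it is the C7-N1 link, which rises to a double bond as drawn, with a formal positive charge on N1 and a formal negative charge on C7. C7 now bears the hydroxymethyl group and N1 and nothing else. Electronic energies in the gas phase, barriers from the minimum at the reactant end of the path; both levels on geometries from B3LYP-D3(BJ)/def2-SVP. The barrier of this step: 84.3 kcal/mol at B3LYP/def2-SVP; 84.5 kcal/mol at B3LYP-D3(BJ)/def2-SVP; the move, +0.2 kcal/mol. Of its class 94 steps are computed alike: for them that move has a median of 0.0 kcal/mol, and eight of ten lie between -0.5 kcal/mol and +0.4 kcal/mol: this step lies inside that span. The class's median move, 0.0 kcal/mol, is small: what counts on a next step of this class computed alike is the allowance: the barrier at B3LYP/def2-SVP with the median added came within 0.5 kcal/mol of the barrier at B3LYP-D3(BJ)/def2-SVP in eight of ten or more of these steps. Taken as it is, this step's barrier at B3LYP/def2-SVP misses the one at B3LYP-D3(BJ)/def2-SVP by 0.2 kcal/mol; the sum with the median, 84.3 kcal/mol, is 0.2 kcal/mol off, within the allowance. This step is itself among the 94 steps counted.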